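`O=C1NC(=S)S/C1=C\C=C\c1ccc[c:4]c1N(C[CH:1]=[CH2:7])C(=O)c1ccccc1`

A: Next to the radical carbon C4 sits a ring carbon bearing a nitrogen, and that nitrogen carries a benzoyl group and an allyl arm: `O=C1NC(=S)S/C1=C\C=C\c1ccc[c:4]c1N(C[CH:1]=[CH2:7])C(=O)c1ccccc1>>O=C1NC(=S)S/C1=C\C=C\c1ccc[c:4]2c1N(C(=O)c1ccccc1)C[CH:1][CH2:7]2`. The alkene carbons of the arm are C1 and C7, with C7 at the terminus.

B: Which bonds change?

A: C7-C4 forms, and C7-C1 becomes single. The unpaired electron stands on C1 in the product. The reaction is a six-membered ring closure by an aryl radical on an allyl group.

B: What would one expect from the structures?

A: The forecaster reasoned that an aryl radical would be very reactive. It reasoned that the strong new bond would make the step strongly exothermic, with an early transition state and a long forming bond. It expected the tether to make a good approach angle harder to reach. The benzoyl group should restrict the arm. The barrier should lie above that of an open intermolecular aryl addition, and the tether should compress the forming bond slightly.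

B: How long is the forming bond at the saddle point?

A: The computed structure has C7-C4 measuring 2.31 Å at the saddle and C7-C1 at 1.35 Å in the transition state. The guess of 2.30 Å for C7-C4 proved 0.01 Å too short.

B: And the alkene bond on both sides?

A: The calculation finds C7-C1 at 1.32 Å at the reactant end of the path and C7-C1 at 1.49 Å at the end of the path, alongside C7-C4 at 1.51 Å at the path's end.

B: How large is the barrier?

A: Both geometries and energies stem from the neural network potential OrbMol v2. Gas-phase electronic energy is meant, counted from the minimum on the reactant side. The climb comes out as a 5.1 kcal/mol barrier. The blind forecast of 8.0 kcal/mol for the barrier lay 2.9 kcal/mol too high. The path started from a single initial conformer.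

B: And where does the step finish?

A: The step closes with a reaction energy of -39.9 kcal/mol, between the two end minima. The potential mimics ωB97M-V in def2-TZVPD.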